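What could the forecaster see, and what stayed hidden from it? It had the structures, the bonds that change, the level, the medium and the question; the numbers of the calculation stayed hidden from it. The step as drawn is `F/[CH:8]=[CH:4]/[CH:6]=[CH2:7].Brc1ccc(C[CH:3]=[O:2])cc1>>F[C@H:8]1[CH:4]=[CH:6][CH2:7][O:2][C@H:3]1Cc1ccc(Br)cc1`. As drawn, from left to right, this step is a hetero-Diels-Alder reaction of a diene with a heterodienophile. Partner A is `[CH2:7]=[CH:6]/[CH:4]=[CH:8]/F`, which bears C4, C6, C7 and C8, and partner B is `[O:2]=[CH:3]Cc1ccc(Br)cc1`, which bears O2 and C3.

What can be read off the drawing before any reasoning starts? C8 carries the fluorine, C7 is the bare methylene end of the chain, and C3 carries the bromine-bearing benzyl group. C8-C3 forms and C7-O2 forms, and the drawn product holds a six-membered ring of C8, C4, C6, C7, O2 and C3. C3-O2 drops to a single bond, C8-C4 and C6-C7 each drop to a single bond, and C4-C6 rises to a double bond. None of that tells how hard the step is or what its saddle point looks like.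

What could be argued from the structures alone? The forecaster reasoned that neither partner was strongly polarized toward the other. It thought that the aldehyde had no activating acceptor beyond the carbonyl itself. It expected a barrier with no help from strong activation. And the two contacts? The forecaster argued that the oxygen lone pairs and the weaker new carbon-oxygen bond would keep C7-O2 long. It expected a shorter C8-C3 contact, since the carbonyl carbon should be the more electrophilic site. The fluorine on C8 should not reverse this. The forecaster concluded that the transition state would be central, with one contact advanced and the other still loose.

Each of these claims needs its number, and an energy needs its convention. Unless something else is named, barriers are counted from the separated molecules and given in electronic energy with zero-point energy, in the gas phase, at M06-2X/def2-TZVP//B3LYP-D3(BJ)/def2-SVP.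

What does the reshaping of the partners cost, and what does their contact pay back? The 27.6 kcal/mol of electronic energy to distort partner A, the 14.1 kcal/mol of electronic energy to distort partner B and the electronic interaction energy of -24.7 kcal/mol between them add up to the barrier of 17.0 kcal/mol in electronic energy above the separated molecules at B3LYP-D3(BJ)/def2-SVP in the gas phase. Which partner pays the greater price? The electronic distortion energy of partner B at B3LYP-D3(BJ)/def2-SVP in the gas phase, 14.1 kcal/mol, is smaller than that of partner A, 27.6 kcal/mol. And which pairing of frontier orbitals is on offer? The gap from the HOMO of partner A to the LUMO of partner B at B3LYP-D3(BJ)/def2-SVP, 5.5 eV, and the gap from the HOMO of partner B to the LUMO of partner A at B3LYP-D3(BJ)/def2-SVP, 5.7 eV, are about the same.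

Where does the step end? The two sides of the reaction are separated by a -21.8 kcal/mol reaction energy in electronic energy with zero-point energy between the separate, relaxed molecules of the two sides at M06-2X/def2-TZVP//B3LYP-D3(BJ)/def2-SVP in the gas phase.

Then the height of the climb, the quantity that the whole argument was aimed at: the calculation arrives at a barrier that comes to 26.5 kcal/mol in electronic energy with zero-point energy above the separated molecules at M06-2X/def2-TZVP//B3LYP-D3(BJ)/def2-SVP in the gas phase. The blind forecast of 27.0 kcal/mol for the barrier in electronic energy with zero-point energy above the separated molecules at M06-2X/def2-TZVP//B3LYP-D3(BJ)/def2-SVP in the gas phase was 0.5 kcal/mol too high, which counts as a hit.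

A height alone leaves the geometry open, so the contacts come next. For the carbon-carbon contact, the optimised structure has a C8-C3 distance of 2.03 Å at the transition state. The forecast of 2.05 Å for C8-C3 was 0.02 Å too long, which counts as a hit. The carbon-oxygen contact stands at a C7-O2 distance of 2.04 Å. The forecast of 2.25 Å for C7-O2 was 0.21 Å too long. For scale, the path ends with a C8-C3 distance of 1.54 Å at the product end of the path and a C7-O2 distance of 1.42 Å.

How much bonding do those distances carry? Bond orders are Wiberg bond orders in the IAO basis and charges are IAO charges, at B3LYP-D3(BJ)/def2-SVP. The new links show a bond order of 0.45 for C8-C3 at the transition state and a bond order of 0.35 for C7-O2. Along the carbon chain of partner A the saddle point has a bond order of 1.37 for C8-C4, a bond order of 1.42 for C4-C6 and a bond order of 1.48 for C6-C7. The carbonyl link of partner B shows a bond order of 1.44 for C3-O2.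

How far has each new bond come on its way? C8-C3 has covered 47% of the way to its product bond order, and C7-O2 has covered 36% of the way to its product bond order. The two forming bonds have made 42% of their change in bond order on average, with a synchronicity of 0.87 at the transition state. Is there any stop on the way? Along the path the bonds change in one stage.

That leaves the look of the saddle point. The blind forecast that the transition state would be central holds: the transition state is central.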